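How high is the barrier when two joined aromatic rings must pass each other? I turn to the drawings. The first is molecule A, `c1ccc2c(c[cH:4][c:5](-[n:10]3[c:7](nc4ncc[cH:3][c:8]43)[O:1]C3(CCC3)C(=O)O)[c:2]2[cH:9]1)C1CC1`. The second is molecule B, `c1c[cH:18][c:20]2[c:17](-[c:15]3[c:12]4c(ccc[cH:14]4)cc[cH:13]3)[c:16]([nH]c2c1)[O:19]C(=O)C`. Each shows the passage of two joined aromatic rings through one plane. I start with what they share. Each axis joins a five-membered ring to a naphthalene unit. Each five-membered ring is fused to a six-membered ring. In both, start and end are drawn alike, and every bond stays in place. The neural network potential OrbMol v2 provided both geometries and energies. Now I look for what differs. In molecule A the five-membered end of the axis is a nitrogen, N10, in an imidazole ring fused to a pyridine ring. In molecule B it is a carbon, C17, in the pyrrole ring of an indole. Further out, molecule A carries a cyclopropyl group on its naphthalene unit. Its ether oxygen leads to a cyclobutane ring that holds a carboxylic acid. Molecule B carries an acetyl group on its oxygen. These molecules differ in more than the groups next to the axis. I take molecule A first. Around N10-C5 of molecule A, C8 belongs to a fused ring, C7 bears an ether oxygen, C4 bears a hydrogen and C2 belongs to a fused ring. In the flat form of molecule A C7 lines up with C4, and C8 with C2. The twist about N10-C5 of molecule A goes from about 65° in the first minimum to 23° in the transition structure and to about 65° in the second minimum. The dihedral angle C7-N10-C5-C2 of molecule A is 162° at the transition state. I check both edges of the passage. O1 hangs from C7, and H4 sits on C4. On the edge where C7 of molecule A faces C4, the closest contact at the transition state is O1···H4 at 2.10 Å. On the other flank, H3 sits on the pyridine ring and H9 on the far ring of the naphthalene unit. On the edge where C8 of molecule A faces C2, the closest contact at the saddle point is H3···H9 at 1.71 Å. Then I read the axis and the angle beside it. N10-C5 of molecule A goes from 1.42 Å in the first minimum to 1.45 Å at the transition state and to 1.42 Å in the second minimum. The angle N10-C5-C2 of molecule A reads 126° in the transition structure, against 120° in the first minimum and 119° in the second minimum. Barriers count from the starting minimum, as gas-phase electronic energy. The path climbs to a saddle point 29.3 kcal/mol above the start for molecule A. Each barrier comes from one starting conformer only. The end minus the start of molecule A comes to 0.3 kcal/mol, and the two count as level. Now the other drawing gets the same treatment. The indole nitrogen keeps its hydrogen and sits beside C16. Next to the axis of molecule B, C12 belongs to a fused ring, C13 bears a hydrogen, C16 bears an ester oxygen and C20 belongs to a fused ring. At the transition state C16 of molecule B faces C13 and C20 faces C12. The angle between the two ring planes of molecule B reads 17° in the transition structure, against about 65° in the first minimum and about 60° in the second minimum. The dihedral angle C16-C17-C15-C12 of molecule B is 159° at the saddle point. O19 hangs from C16 and leads to the acetyl group, and H13 sits on C13. Where C16 of molecule B passes C13, the nearest approach is O19···H13 at 2.12 Å. H18 sits on the benzene ring of the indole, and H14 on the far ring of the naphthalene unit. On the edge where C20 of molecule B faces C12, the closest contact at the transition state is H18···H14 at 1.65 Å. At the saddle point C17-C15 of molecule B comes to 1.50 Å; it is 1.48 Å in the first minimum and 1.48 Å in the second minimum. The angle C17-C15-C13 of molecule B moves from 120° through 118° at the saddle to 120°. I now write down a barrier of 21.5 kcal/mol for molecule B. The end of molecule B lies at 0.3 kcal/mol against the start, which counts as level. The potential imitates ωB97M-V/def2-TZVPD. I note that beside the numbers. Each molecule has one located saddle point here, and others may exist. One last step sets the two barriers side by side. From molecule B to molecule A the barrier goes up by 7.8 kcal/mol.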